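`O=c1o[cH:6][cH:8][cH:9][cH:4]1.[CH:2]#[CH:7]>>O=C1O[C@H:6]2[CH:8]=[CH:9][C@@H:4]1[CH:2]=[CH:7]2`

`O=c1o[cH:6][cH:8][cH:9][cH:4]1.CC(C)(C)[C:7]#[CH:2]>>CC(C)(C)[C:7]1=[CH:2][C@H:4]2C(=O)O[C@@H:6]1[CH:8]=[CH:9]2`

As drawn, from left to right, either reaction is a Diels-Alder reaction of a 2-pyrone with an alkyne.

The pyrone is the same in both reactions: a six-membered ring of one oxygen and five carbons, with a carbonyl carbon bonded to that oxygen. Going round from the ring oxygen, the atoms are C6, C8, C9 and C4, and C4 is bonded to the carbonyl carbon. The diene part runs from C6 to C4. Its partner is an alkyne with the triple bond C2-C7. In the hydrogen member and the tert-butyl member alike, two bonds form: C4-C2 and C6-C7. No bond breaks as drawn. C8-C6 drops to a single bond, C4-C9 drops to a single bond, and C9-C8 rises to a double bond. C2-C7 is drawn triple in the alkyne and double in the product. One group is changed, and it sits on C7. In the hydrogen member, C7 carries a hydrogen and the alkyne is acetylene. In the tert-butyl member, C7 carries a tert-butyl group, directly on an atom that gains a bond, while C2 carries a hydrogen. Each product is a bridged bicyclic lactone. Its bridgeheads, C4 and C6, are linked by three bridges: the lactone unit, the double bond C9-C8 and the double bond C2-C7.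

Every barrier below is an electronic energy in the gas phase; at 1.0 kcal/mol or less a gap counts as too close to call; one set of geometries, from B3LYP-D3(BJ)/def2-SVP, serves both levels; for either member a barrier is the height above the separated molecules.

At M06-2X/def2-TZVP the calculation gives 23.0 kcal/mol for the hydrogen member and 24.5 kcal/mol for the tert-butyl member; between the two lies a gap of 1.5 kcal/mol, the hydrogen member being the lower.

At ωB97M-V/def2-TZVP the barrier is 23.3 kcal/mol for the hydrogen member and 24.1 kcal/mol for the tert-butyl member; with 0.8 kcal/mol between the two, the barriers are too close to call.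

Between M06-2X/def2-TZVP and ωB97M-V/def2-TZVP the two barriers move by +0.3 kcal/mol (the hydrogen member) and -0.4 kcal/mol (the tert-butyl member); taken as the tert-butyl member's barrier less the hydrogen member's, the gap is +1.5 kcal/mol at M06-2X/def2-TZVP and +0.8 kcal/mol at ωB97M-V/def2-TZVP, a move of 0.7 kcal/mol.

Taking the counted pairs of the class together, 533 pairs of 315 reactions, a single barrier moves by a median of 0.5 kcal/mol, the gap of a pair by a median of 0.3 kcal/mol, signs left aside; eight of ten gaps stay within 0.6 kcal/mol; where the gap is called at M06-2X/def2-TZVP, in 319 pairs, the order holds at ωB97M-V/def2-TZVP in 273, turns in none and is too close to call in 46; this pair is among those counted.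

With a further pair of the class in view, the gap at M06-2X/def2-TZVP carries over to ωB97M-V/def2-TZVP as it is, within 0.6 kcal/mol in eight cases of ten; a single barrier moves further, though by less than twice as much: 0.5 kcal/mol in the median against 0.3 kcal/mol; the 0.6 kcal/mol comes from the spread of the gaps' moves and says nothing of the error of either level.

Here the gap moves by 0.7 kcal/mol, which is beyond the allowance of 0.6 kcal/mol; and the order that is called at M06-2X/def2-TZVP cannot be called at ωB97M-V/def2-TZVP.

How often such an estimate holds was counted on some computed cases of the class; for further cases it may hold less often.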